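I start at the reactant end, with every bond still as drawn. One partner is `C/[N:2]=[N:9]/O`. It has a methyl group on N2, a double bond from N2 to N9, and a hydroxyl group on N9. The other partner is `O[CH:4]=[O:7]`. Its carbon C4 carries a hydrogen, a hydroxyl group and the doubly bonded oxygen O7.

Now the product, `C[N:2]1[N:9](O)[O:7][CH:4]1O`. I trace its ring: N2, N9, O7, C4 and back to N2. Four atoms, all of them the labelled ones. The methyl group stays on N2. Each hydroxyl group stays where it was, one on N9 and one on C4.

I list what has to happen. N2-C4 forms. N9-O7 forms. C4-O7 drops to a single bond. N9-N2 drops to a single bond. Two new bonds, two double bonds given up, nothing cut outright. At the transition state the reacting atoms form a ring of four atoms.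

I write down my questions. Where on the path does the transition state lie? How high is it? How do the two new bonds stand at each point I visit? I answer none of them yet. I walk the path.

I need conventions before any number. For the bonds, by bond order is meant the Wiberg bond order in the IAO basis, by charge the IAO charge. For the energies, what follows is electronic energy at B3LYP-D3(BJ)/def2-SVP in the gas phase wherever nothing else is named, with each barrier counted from the complex of the two partners.

My first stop is near the reactant end of the stretch. I look at the two contacts across the gap between the partners, nitrogen to carbon and nitrogen to oxygen. The calculation finds that at 24% of the stretch of the path in which the bonds change the electronic energy at B3LYP-D3(BJ)/def2-SVP in the gas phase is 45.5 kcal/mol above the complex of the two partners, with N2-C4 at 1.96 Å (bond order 0.19), N9-O7 at 2.31 Å (0.04).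

I note both lengths and both bond orders and move on. Next I want the top of the path. As for its place, the transition state lies at 62% of the stretch of the path in which the bonds change. How do the new bonds compare there? In the optimised structure, at the transition state, N2-C4 is further along than N9-O7. Does the path have more than one phase of bond change? Along the path the bonds change in one stage.

Now the height. The path's own top corresponds to a barrier of 84.7 kcal/mol in electronic energy above the complex of the two partners at B3LYP-D3(BJ)/def2-SVP in the gas phase. A single point on the same geometry yields a barrier of 84.8 kcal/mol in electronic energy above the complex of the two partners at ωB97M-V/def2-TZVP//B3LYP-D3(BJ)/def2-SVP in the gas phase.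

I commit to that and go over the top. On the product side I look at the same two contacts once more, now as sides of the closing ring. Beyond the saddle point, at 76% of the stretch of the path in which the bonds change the electronic energy at B3LYP-D3(BJ)/def2-SVP in the gas phase is 79.4 kcal/mol above the complex of the two partners, with N2-C4 at 1.53 Å (bond order 0.86), N9-O7 at 1.87 Å (0.64).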